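The bonds to be made and broken are read from `N#C[C:7]1=[C:9](Cl)[C@H:1]2O[C@@H:6]1[CH:8]=[CH:5]2>>N#C[c:7]1[c:9](Cl)[cH:1]o[cH:6]1.[CH:5]#[CH:8]`: C1-C5 and C6-C8 break, and no two atoms that stand apart on the left are joined on the right.

The step drawn here, read from left to right, is a retro-Diels-Alder loss of an alkyne from a 7-oxanorbornadiene to a furan.

What is the molecule on the left? The reactant `N#C[C:7]1=[C:9](Cl)[C@@H:1]2[CH:5]=[CH:8][C@H:6]1O2` is bicyclic, with C1 and C6 as its bridgeheads. Three bridges link them: a single oxygen atom, the pair C9 and C7 with a double bond between them, and the pair C5 and C8, also joined by a double bond.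

What sits at these atoms? C1, C6, C5 and C8 each bear one hydrogen. C9, bonded to C1, bears a chlorine atom; C7, bonded to C6, bears a cyano group.

What stands on the right? There are two molecules. One is the furan `N#C[c:7]1[cH:6]o[cH:1][c:9]1Cl`, a five-membered ring with one oxygen atom. Its carbons are C1, C9, C7 and C6. The other is the alkyne `[CH:5]#[CH:8]`, made up of C5 and C8.

Which bonds change their order? With the furan drawn in alternating bonds, C9-C7 drops to a single bond, while C1-C9 and C7-C6 each rise to a double bond. C8-C5, double on the left, is triple on the right.

The two levels differ in how the energy is computed, not in the structures: the geometries are those of B3LYP-D3(BJ)/def2-SVP; the comparison is of electronic energies in the gas phase; each reaction energy is taken between the separate, relaxed molecules of the two sides. For this step the calculation gives a reaction energy of 19.0 kcal/mol at B3LYP-D3(BJ)/def2-SVP and of 15.0 kcal/mol at B3LYP-D3(BJ)/def2-TZVP: the reaction energy shifts by -4.0 kcal/mol. Within the class, over 242 counted steps, the shift has a median of -4.5 kcal/mol, eight of ten from -6.1 kcal/mol to -3.8 kcal/mol; this step, one of those counted, lies inside that span. With a further step of this class in hand, the class's rule gives that step's reaction energy at B3LYP-D3(BJ)/def2-TZVP as the one at B3LYP-D3(BJ)/def2-SVP less 4.5 kcal/mol, usually to within 1.6 kcal/mol, that span's farthest reach from its median; such a margin covers the move from one level to the other and says nothing of the error left at the second. Worked on this step, 19.0 kcal/mol less 4.5 kcal/mol makes 14.5 kcal/mol; at B3LYP-D3(BJ)/def2-TZVP the calculation gives 15.0 kcal/mol, a gap of 0.5 kcal/mol, inside the margin.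

How often such an estimate holds was counted on some computed cases of the class; for further cases it may hold less often.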